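One azide, `COC(=O)[N:7]=[N+:6]=[N-:5]`, and one alkene, `NC(=O)[CH:2]=[CH2:1]`, are the starting structures of both paths, and what differs between the paths is which carbon goes to which nitrogen. In the azide, N7 carries the methoxycarbonyl group, N6 is the central nitrogen and N5 is the terminal one. In the alkene, C2 carries the amide group and C1 is the methylene end. Two new bonds have to form, and a ring of five atoms closes.

On the substituted carbon at substituted nitrogen path, the reaction runs `COC(=O)[N:7]=[N+:6]=[N-:5].NC(=O)[CH:2]=[CH2:1]>>COC(=O)[N:7]1[N:6]=[N:5][CH2:1][C@@H:2]1C(N)=O`. Here N7-C2 forms and N5-C1 forms. On the substituted carbon at terminal nitrogen path, it runs `COC(=O)[N:7]=[N+:6]=[N-:5].NC(=O)[CH:2]=[CH2:1]>>COC(=O)[N:7]1[N:6]=[N:5][C@@H:2](C(N)=O)[CH2:1]1`. Here N7-C1 forms and N5-C2 forms. The names go by C2, the substituted carbon: it ends up on N7 in one product and on N5 in the other. In either product C2-C1 drops to a single bond, and so does N7-N6.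

A careful reader has to settle several things before saying anything about these two paths. How far have the two new bonds come at each transition state? How high is the barrier on each path? And what, if anything, sets the two transition states apart?

Start with the transition states. At each of them the reacting atoms form a ring of five atoms, and the carbonyl group on C2 that takes no part is s-cis. Progress needs a measure of its own, and here the charges are IAO charges and the bond orders are of Wiberg's kind, in the IAO basis, at B3LYP-D3(BJ)/def2-SVP. How much of the bond making is done when the saddle point is reached? For the pair N7-C2 and N5-C1, the two forming bonds have made 33% of their change in bond order on average at the transition state of the substituted carbon at substituted nitrogen path. For the pair N7-C1 and N5-C2, the two forming bonds have made 34% of their change in bond order on average at the transition state of the substituted carbon at terminal nitrogen path. Where does that place the saddle point along each path? The transition state is early in both paths.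

Those figures say where the saddle point stands, and they leave its height open. Now the height of each barrier. For all that comes, the level here is ωB97M-V/def2-TZVP//B3LYP-D3(BJ)/def2-SVP in the gas phase and the kind of energy electronic energy, save where another is named; a barrier is measured from the separated molecules. Taken side by side, the barrier in electronic energy above the separated molecules at ωB97M-V/def2-TZVP//B3LYP-D3(BJ)/def2-SVP in the gas phase on the substituted carbon at terminal nitrogen path, 17.5 kcal/mol, and that on the substituted carbon at substituted nitrogen path, 17.3 kcal/mol, are about the same. How wide is the gap? The barrier in electronic energy above the separated molecules at ωB97M-V/def2-TZVP//B3LYP-D3(BJ)/def2-SVP in the gas phase of the substituted carbon at substituted nitrogen path and that of the substituted carbon at terminal nitrogen path lie 0.2 kcal/mol apart, which counts as about the same. What verdict can the barriers carry? The substituted carbon at substituted nitrogen path and the substituted carbon at terminal nitrogen path lie too close to name a winner. And the two products, measured against the starting pair? The reaction energy in electronic energy between the separate, relaxed molecules of the two sides at ωB97M-V/def2-TZVP//B3LYP-D3(BJ)/def2-SVP in the gas phase on the substituted carbon at substituted nitrogen path, -33.7 kcal/mol, is lower than that on the substituted carbon at terminal nitrogen path, -32.4 kcal/mol.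

Next come the transition states themselves, one question at a time. Do they differ in how far the bond making has gone? The mean share of their change in bond order that the two forming bonds have made at the transition state of the substituted carbon at terminal nitrogen path, 34%, and that at the transition state of the substituted carbon at substituted nitrogen path, 33%, are about the same. A mean figure hides how the two bonds share the progress, and that has to be asked separately. Do the two new bonds keep pace with each other? The synchronicity at the transition state of the substituted carbon at terminal nitrogen path, 0.94, is larger than that at the transition state of the substituted carbon at substituted nitrogen path, 0.86. Taken bond by bond, at the transition state of the substituted carbon at terminal nitrogen path, N7-C1 and N5-C2 are about equally far along.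

Where does the charge sit on the two alkene carbons? The calculation has C2 with a charge of -0.12 e at the transition state of the substituted carbon at substituted nitrogen path and C1 with a charge of -0.26 e. The rival saddle point shows C2 with a charge of -0.22 e at the transition state of the substituted carbon at terminal nitrogen path and C1 with a charge of -0.19 e. And on the two outer nitrogens? One saddle point has N7 with a charge of -0.22 e at the transition state of the substituted carbon at substituted nitrogen path and N5 with a charge of -0.10 e. The other has N7 with a charge of -0.20 e at the transition state of the substituted carbon at terminal nitrogen path and N5 with a charge of -0.12 e.

One question is left: what do the two barriers come to with the method that supplied the geometries? The barrier in electronic energy above the separated molecules at B3LYP-D3(BJ)/def2-SVP in the gas phase on the substituted carbon at substituted nitrogen path, 8.8 kcal/mol, is lower than that on the substituted carbon at terminal nitrogen path, 10.4 kcal/mol.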